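How close can someone come to the barrier and the transition state of this step from the drawn structures alone?

Start with what the forecaster could see, and what not. It could see the two reactants, the product, the bonds that change, and the questions being asked. It could see no number of the calculation: no energy, no distance, no bond order. So let us look at the same drawing first: `F/[CH:7]=[CH:1]/[CH:9]=[CH2:2].c1cc(C[CH:8]=[O:4])co1>>F[C@@H:7]1[CH:1]=[CH:9][CH2:2][O:4][C@@H:8]1Cc1ccoc1`.

As drawn, from left to right, this step is a hetero-Diels-Alder reaction of a diene with a heterodienophile.

Partner A is `[CH2:2]=[CH:9]/[CH:1]=[CH:7]/F`, which bears C1, C2, C7 and C9, and partner B is `[O:4]=[CH:8]Cc1ccoc1`, which bears O4 and C8.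

Now read the drawing atom by atom. C7 carries the fluorine and stands at one end of the chain C7, C1, C9, C2. C2 is the methylene end of that chain and bears no substituent. C8 is the carbonyl carbon, double-bonded to O4, and a methylene group links it to a furan ring. In the product, C7-C8 forms and C2-O4 forms. These two new bonds close a ring of six atoms: C7, C1, C9, C2, O4 and C8. Inside that ring, C1-C9 rises to a double bond, C7-C1 drops to a single bond, and C9-C2 drops to a single bond. C8-O4 drops to a single bond as well. The furan ring stays as drawn on both sides, and the path we are asking about is the endo one.

What could be made of that by reasoning alone? The forecaster reasoned that a plain aldehyde would be a poor dienophile. It thought that the diene would offer no strongly donating group either. It argued that the fluorine on C7 would donate a little through its lone pairs and withdraw inductively. It reasoned that this donation would enrich C2 and leave C7 out. The pairing of C7 with C8 should therefore be somewhat mismatched. That mismatch should push the barrier upward and should make the two bond formations more alike in progress. The forecaster expected C2-O4 to be slightly the shorter of the two forming bonds at the transition state, since the carbonyl oxygen should be the nucleophilic end reaching the C2 side, which the forecaster here took for the electron-poorer one, probably mistakenly, as the fluorine should leave C2 richer in electrons than C7. The forecaster then guessed a figure for the barrier and a length for each forming bond. Overall the transition state was expected to sit roughly midway along the path.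

Turn now to the calculation, and take one thing at a time.

The setting, unless another is named: electronic energy, B3LYP-D3(BJ)/def2-TZVP//B3LYP-D3(BJ)/def2-SVP, the gas phase, with a barrier measured from the separated molecules.

Begin with the frontier orbitals of the separate molecules, which show a gap of 5.6 eV from the HOMO of partner A to the LUMO of partner B at B3LYP-D3(BJ)/def2-SVP and a gap of 5.4 eV from the HOMO of partner B to the LUMO of partner A at B3LYP-D3(BJ)/def2-SVP. The optimised saddle point has a single imaginary frequency of 576i cm-1, and the path has a single stage. For the step as a whole, the calculation gives a reaction energy of -19.4 kcal/mol at B3LYP-D3(BJ)/def2-TZVP//B3LYP-D3(BJ)/def2-SVP in the gas phase, in electronic energy, between the separate, relaxed molecules of the two sides.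

The climb to the saddle point comes out as a barrier of 23.5 kcal/mol at B3LYP-D3(BJ)/def2-TZVP//B3LYP-D3(BJ)/def2-SVP in the gas phase, in electronic energy, above the separated molecules.

The blind forecast of 30.0 kcal/mol for the barrier in electronic energy above the separated molecules at B3LYP-D3(BJ)/def2-TZVP//B3LYP-D3(BJ)/def2-SVP in the gas phase proved 6.5 kcal/mol too high.

Next, the carbon-carbon contact. The optimised structure has a C7-C8 distance of 2.02 Å at the transition state.

The forecast of 2.18 Å for C7-C8 proved 0.16 Å too long.

At the other end of the forming ring, the same structure has a C2-O4 distance of 2.04 Å.

The forecast of 2.10 Å for C2-O4 proved 0.06 Å too long, which counts as a hit.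

The finished ring has a C7-C8 distance of 1.54 Å at the product end of the path and a C2-O4 distance of 1.41 Å.

That leaves the look of the transition state, and for this we need bond orders.

The charges are IAO charges and the bond orders are of Wiberg's kind, in the IAO basis, at B3LYP-D3(BJ)/def2-SVP.

Along the old diene chain, the saddle point has a bond order of 1.36 for C7-C1 at the transition state, a bond order of 1.42 for C1-C9 and a bond order of 1.48 for C9-C2. The carbonyl group shows a bond order of 1.43 for C8-O4.

For the two new bonds, the bond order of C7-C8 at the transition state, 0.46, is larger than that of C2-O4, 0.35. C7-C8 makes up 64% of the stretching of the two forming bonds in the imaginary mode, and C2-O4 makes up 36% of the stretching of the two forming bonds in the imaginary mode.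

How far have those two bonds come? C7-C8 stands at 48% of its change in bond order at the transition state, and C2-O4 stands at 36% of its change in bond order.

On average the two forming bonds stand at 42% of their change in bond order.

The blind forecast that the transition state would be central holds: this is a central transition state. With the geometries unchanged, a better level, ωB97M-V/def2-TZVP, gives this step a reaction energy of -27.4 kcal/mol.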